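Start with the ring that the reacting atoms form at the saddle point, five atoms in all, and read them off the drawn reaction: `CC(=O)[C:3]#[N+:9][O-:2].CO[C:8]#[CH:5]>>CO[c:8]1[c:3](C(C)=O)[n:9][o:2][cH:5]1`. Go round it: C3, N9, O2, C5, C8, and back to C3. What do you have on the left? One molecule holds the chain C3, N9, O2, with a triple bond between C3 and N9, a formal positive charge on N9, a formal negative charge on O2 and an acetyl group on C3. The other holds a triple bond between C8 and C5, with a methoxy group on C8 and a hydrogen on C5. Which bonds are new on the right? C3-C8 forms and O2-C5 forms.

A ring of five atoms stands in the product, with the acetyl group on C3 and the methoxy group on C8. The step drawn here, read from left to right, is a 1,3-dipolar cycloaddition of a nitrile oxide to an alkyne.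

Where does the geometry come from? The saddle point and the minima on both sides were optimised at B3LYP-D3(BJ)/def2-SVP, and M06-2X/6-31G(d) and PBE0-D3(BJ)/def2-SVP are single points on those geometries. What does going to each of these other levels do to the barrier? And how high is the barrier at each level?

For the energies, unless something else is named, an energy here is an electronic energy at B3LYP-D3(BJ)/def2-SVP in the gas phase, and a barrier is counted from the separated molecules. Take the shifts now. Going from B3LYP-D3(BJ)/def2-SVP to M06-2X/6-31G(d)//B3LYP-D3(BJ)/def2-SVP, in electronic energy in the gas phase, raises the barrier, counted from the separated molecules, by 3.4 kcal/mol. And the other level? Going from B3LYP-D3(BJ)/def2-SVP to PBE0-D3(BJ)/def2-SVP//B3LYP-D3(BJ)/def2-SVP, in electronic energy in the gas phase, moves the barrier, counted from the separated molecules, by 0.6 kcal/mol, which counts as about the same. What, then, are the barriers themselves? On the geometries optimised at B3LYP-D3(BJ)/def2-SVP, the saddle point's and those of the minima on both sides, the barrier in electronic energy above the separated molecules in the gas phase comes to 10.4 kcal/mol at B3LYP-D3(BJ)/def2-SVP, 13.8 kcal/mol at M06-2X/6-31G(d) and 11.0 kcal/mol at PBE0-D3(BJ)/def2-SVP.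

Now look at the two ends of the step. What separates the product from the two reactants in energy? The calculation arrives at a reaction energy in electronic energy between the separate, relaxed molecules of the two sides at B3LYP-D3(BJ)/def2-SVP in the gas phase that comes to -85.3 kcal/mol. Next comes a reaction energy in electronic energy between the separate, relaxed molecules of the two sides at M06-2X/6-31G(d)//B3LYP-D3(BJ)/def2-SVP in the gas phase that comes to -93.7 kcal/mol. The third value is a reaction energy in electronic energy between the separate, relaxed molecules of the two sides at PBE0-D3(BJ)/def2-SVP//B3LYP-D3(BJ)/def2-SVP in the gas phase that comes to -92.8 kcal/mol. Outside that comparison, for steps of this kind the more reliable ωB97M-V/def2-TZVP puts the reaction energy about 4 kcal/mol higher than M06-2X/6-31G(d) does, which would make it about -90 kcal/mol for this step. ωB97M-V/def2-TZVP also gives this step a barrier of 15.5 kcal/mol, though it may overshoot there.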